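The forecaster saw the structures of both sides, the bonds that change and the setting of the calculation, and it saw no number. The reaction as drawn is `C1(N(CCN(C1)Cc1n(cnc1)Cc1cc(c(cc1)Oc1ccccc1)C#N)[c:2]1[cH:5][cH:9]cc(Cl)c1)=O.[CH3:4]>>c1(Cn2c(CN3CCN([C:2]4[C@@H:5]([CH:9]=CC(Cl)=C4)[CH3:4])C(C3)=O)cnc2)ccc(c(c1)C#N)Oc1ccccc1`. The step is an addition of a small carbon radical to a ring carbon of a six-membered aromatic ring. In the drawing, C4 is the methyl carbon and C5 is a ring carbon that bears hydrogen and is bonded to C2 and C9. C2 bears a ring nitrogen that stands next to a carbonyl group, and the chlorine stands para to C5. C5-C4 forms. C2-C5 drops to a single bond, and so does C5-C9.

The forecaster reasoned that the barrier would come mainly from the start of the ring's disruption and from the pyramidalization of C5 and the methyl carbon. It took methyl addition to plain benzene as its reference case. The forecaster expected the developing spin to sit on C2, C9 and the chlorine-bearing carbon. It reasoned that the nitrogen and the chlorine should both delocalize the unpaired electron. The forecaster judged that the nitrogen's help would be moderate because its lone pair should be tied up with the carbonyl group. It concluded that these substituents should bring the barrier below the reference value. The forecaster also assumed that dispersion attraction between the radical and the large substrate would lower the transition state against the separated species. For the geometry, it reasoned that an exothermic step with this kind of barrier should have an early transition state. The forming C5-C4 bond should then remain long.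

A neural network potential named OrbMol v2 supplied energies and coordinates. Barriers start from the isolated molecules, as gas-phase electronic energy. For the step as a whole, the calculation yields a -20.3 kcal/mol reaction energy, between the isolated, relaxed molecules of both sides. The addition has a 5.6 kcal/mol barrier; the blind forecast of 7.5 kcal/mol for the barrier lies 1.9 kcal/mol over the calculated value. The path was followed from one initial conformer.

The geometry can be read in three pictures. Around C5, the ring shows C2-C5 measuring 1.39 Å at the reactant end of the path, beside C5-C9 of length 1.38 Å in the path's first minimum. The next picture has C2-C5 of length 1.42 Å at the transition state and a C5-C9 distance of 1.41 Å in the transition state. Then come a C2-C5 distance of 1.50 Å at the path's product end and a C5-C9 distance of 1.50 Å in the path's last minimum. The bond to the methyl carbon shows a C5-C4 length of 1.54 Å at the path's product end. Set beside it stands a C5-C4 distance of 2.18 Å in the transition structure, and the forecast of 2.32 Å for C5-C4 is 0.14 Å longer than the calculated value. The potential was trained to match ωB97M-V in def2-TZVPD. One shift fitted to DFT on similar steps raised the energy of the separated reactants by four tenths of a kcal/mol.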